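Drawn out, `C[N+:5](C)([CH2:2][CH3:1])[O-:6]` is an amine oxide: N5 carries a formal positive charge, two methyl groups, the negatively charged O6 and an ethyl group. C2 is the methylene carbon on nitrogen, and C1 is the methyl end that holds H1. The products are `[CH2:1]=[CH2:2]` and `C[N:5](C)[OH:6]`. To get there, H1-O6 forms, H1-C1 breaks and C2-N5 breaks, while C1-C2 rises to a double bond. Neither carbon of the ethyl group bears anything but hydrogen.

The forecaster reasoned that the charged oxygen would act as a good internal base. It reasoned that the nitrogen fragment should leave readily because the charge separation would be relieved on the way to the products. The forecaster thought that reaching the cyclic arrangement would cost only the eclipsing of the carbon-carbon bond, and that no substituent would help or hinder the new double bond. With a primary carbon-hydrogen bond to break, the climb was expected to be moderate. For the energy balance the forecaster argued that only bond strengths should count. It reasoned that trading a weak dative bond and a carbon-nitrogen bond for a pi bond and an oxygen-hydrogen bond should release some energy, but this tally is mistaken: the nitrogen-oxygen bond survives in the hydroxylamine, and a strong carbon-hydrogen bond is lost instead.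

Now to the energies, with the convention stated once: barriers are counted from the reactant at its lowest located minimum; unless something else is named they are given in electronic energy, in the gas phase, at M06-2X/def2-TZVP//B3LYP-D3(BJ)/def2-SVP. For this saddle point the calculation finds a barrier of 28.6 kcal/mol in electronic energy above the reactant at its lowest located minimum at M06-2X/def2-TZVP//B3LYP-D3(BJ)/def2-SVP in the gas phase. On the height of the climb, the blind forecast of 28.0 kcal/mol for the barrier in electronic energy above the reactant at its lowest located minimum at M06-2X/def2-TZVP//B3LYP-D3(BJ)/def2-SVP in the gas phase was 0.6 kcal/mol too low, which counts as a hit. The starting point of the count can also be moved to the end of the path itself, which leads to a barrier of 28.7 kcal/mol in electronic energy above the minimum at the reactant end of the path at M06-2X/def2-TZVP//B3LYP-D3(BJ)/def2-SVP in the gas phase.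

Next comes the kind of energy. With the vibrations counted at their lowest level, going from electronic energy to electronic energy with zero-point energy at B3LYP-D3(BJ)/def2-SVP in the gas phase lowers the barrier, counted from the reactant at its lowest located minimum, by 4.3 kcal/mol. The corrected figure is a barrier of 24.4 kcal/mol in electronic energy with zero-point energy above the reactant at its lowest located minimum at M06-2X/def2-TZVP//B3LYP-D3(BJ)/def2-SVP in the gas phase. The thermal terms lead to a barrier of 24.3 kcal/mol in enthalpy above the reactant at its lowest located minimum at M06-2X/def2-TZVP//B3LYP-D3(BJ)/def2-SVP in the gas phase. With entropy included the computed value is a barrier of 24.3 kcal/mol in free energy (harmonic, 1 atm) above the reactant at its lowest located minimum at M06-2X/def2-TZVP//B3LYP-D3(BJ)/def2-SVP in the gas phase.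

The treatment of low modes after Grimme gives each vibration an entropy between that of a harmonic oscillator and that of a free rotor, closer to the rotor the softer the vibration is, while zero-point energy and enthalpy stay harmonic. Applied to this step, and with the standard state changed as well, it yields a barrier of 24.3 kcal/mol in free energy (low modes after Grimme, 1 M) above the reactant at its lowest located minimum at M06-2X/def2-TZVP//B3LYP-D3(BJ)/def2-SVP in the gas phase.

What remains is the balance between the two sides, where the optimised molecules show a reaction energy in electronic energy between the separate, relaxed molecules of the two sides at M06-2X/def2-TZVP//B3LYP-D3(BJ)/def2-SVP in the gas phase that comes to 10.7 kcal/mol. The blind forecast of -10.0 kcal/mol for the reaction energy in electronic energy between the separate, relaxed molecules of the two sides at M06-2X/def2-TZVP//B3LYP-D3(BJ)/def2-SVP in the gas phase was 20.7 kcal/mol too low.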